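`O=[C:7]1[O:2][C@H:9]2[CH:4]=[CH:1][C@:6]1(Cl)[CH:10]=[C:5]2c1ccc(C(F)(F)F)cc1>>O=[C:7]=[O:2].FC(F)(F)c1ccc(-[c:5]2[cH:9][cH:4][cH:1][c:6](Cl)[cH:10]2)cc1`

`CC(C)(C)[C:5]1=[CH:10][C@:6]2(Cl)[C:7](=O)[O:2][C@H:9]1[CH:4]=[CH:1]2>>O=[C:7]=[O:2].CC(C)(C)[c:5]1[cH:9][cH:4][cH:1][c:6](Cl)[cH:10]1`

The two reactions shown share their class: either one, taken from left to right as drawn, is a retro-Diels-Alder loss of carbon dioxide from the bicyclic adduct of a 2-pyrone and an alkyne.

The two reactants differ at C5 alone: a 4-(trifluoromethyl)phenyl group stands there in the 4-(trifluoromethyl)phenyl member, a tert-butyl group in the tert-butyl member. On the left-hand side of each reaction stands one bicyclic lactone: a six-membered carbon ring of C5, C9, C4, C1, C6 and C10, bridged between C6 and C9 by the ester unit of C7 and O2, with chlorine on C6. On the right-hand side stand two molecules, carbon dioxide and a substituted benzene that bears chlorine on C6 and the varied group on C5. In both members C6-C7 and C9-O2 are gone, and these two bonds are the ones that join the bridge to the ring. No pair of atoms unbonded on the left is bonded on the right. O2-C7 rises to a double bond, so that C7 carries two double bonds to oxygen. The drawn double bonds C1-C4 and C10-C5 become bonds of the benzene ring, as do the drawn single bonds C6-C1, C6-C10, C4-C9 and C9-C5. On the left-hand side the varied group is attached to C5, a carbon of the C10-C5 double bond and a neighbour of C9, one end of the lost C9-O2 bond. On the right-hand side it is attached to the same atom, now a ring carbon between C9 and C10, with C10 separating it from the chlorine-bearing C6.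

Either member's reaction energy is a difference between the separate, relaxed molecules of the two sides: right-hand side less left-hand side; the structures of reactants and products were optimised once, at B3LYP-D3(BJ)/def2-SVP, and both levels use them; what is compared throughout is the electronic reaction energy in the gas phase; two reaction energies within 1.0 kcal/mol of each other are too close to call; otherwise the more negative one is named as the lower. At B3LYP-D3(BJ)/def2-SVP the reaction energy of the 4-(trifluoromethyl)phenyl member is -51.7 kcal/mol and that of the tert-butyl member -49.1 kcal/mol; the difference comes to 2.6 kcal/mol, and the lower value belongs to the 4-(trifluoromethyl)phenyl member. The reaction energies at ωB97M-V/def2-TZVP are -47.9 kcal/mol (the 4-(trifluoromethyl)phenyl member) and -44.8 kcal/mol (the tert-butyl member); the difference comes to 3.1 kcal/mol, and the lower value belongs to the 4-(trifluoromethyl)phenyl member. On paper, the tert-butyl member's reaction forwards and the 4-(trifluoromethyl)phenyl member's backwards add up to an exchange, whose energy is the tert-butyl member's reaction energy less the 4-(trifluoromethyl)phenyl member's. Between B3LYP-D3(BJ)/def2-SVP and ωB97M-V/def2-TZVP the shifts in reaction energy are +3.8 kcal/mol for the 4-(trifluoromethyl)phenyl member, +4.3 kcal/mol for the tert-butyl member; with its sign, the difference is +2.6 kcal/mol before and +3.1 kcal/mol after the change, 0.5 kcal/mol apart. From 245 reactions of this class 326 pairs were formed and counted: one reaction energy shifts by 3.7 kcal/mol and a pair's difference by 0.3 kcal/mol (median sizes); in eight pairs out of ten the difference changes by 0.6 kcal/mol at most; 247 pairs can be ranked at B3LYP-D3(BJ)/def2-SVP, and at ωB97M-V/def2-TZVP the ranking is unchanged in 227, reversed in none and lost, as too close, in 20; that count includes this pair. For one more pair from the class, carry the difference at B3LYP-D3(BJ)/def2-SVP over unchanged; eight times out of ten the difference at ωB97M-V/def2-TZVP lies within 0.6 kcal/mol of that; the ranking is kept in 227 of 247 ranked pairs; for a single reaction energy the median shift is 3.7 kcal/mol, two times the difference's 0.3 kcal/mol or more; the counts compare one setting with the other and give no verdict on either level. Carried over unchanged, this pair's difference would be off by 0.5 kcal/mol, within the 0.6 kcal/mol allowed; the 4-(trifluoromethyl)phenyl member stays the lower member, at B3LYP-D3(BJ)/def2-SVP and at ωB97M-V/def2-TZVP.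

How often such an estimate holds was counted on some computed cases of the class; for further cases it may hold less often.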